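`COC(=O)C[C:1]#[N+:2][S-:9].c1coc([C:5]#[CH:4])n1>>COC(=O)C[c:1]1[n:2][s:9][c:5](-c2ncco2)[cH:4]1`

`Clc1ccc([C:1]#[N+:2][S-:9])cc1.c1coc([C:5]#[CH:4])n1>>Clc1ccc(-[c:1]2[n:2][s:9][c:5](-c3ncco3)[cH:4]2)cc1`

The pair shown is made of two reactions of a single class: each time, from left to right as drawn, a 1,3-dipolar cycloaddition of a nitrile sulfide to an alkyne.

Same in the (methoxycarbonyl)methyl member and the 4-chlorophenyl member: the alkyne partner on the left-hand side, an oxazole ring whose carbon between oxygen and nitrogen carries the triple bond. C5 is the alkyne carbon bonded to that ring; C4 is the terminal alkyne carbon, still with its hydrogen. The other molecule on the left is the nitrile sulfide, in both members the chain C1, N2, S9, with C1 triple-bonded to N2, a positive formal charge on N2 and a negative one on S9.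

Right-hand side: a single molecule each time, built around a new five-membered ring of one sulfur, one nitrogen and three carbons. Going round, the ring reads C1, N2, S9, C5, C4, then back to C1. New on this side are two bonds, C1-C4 and S9-C5. Gone: no bond between labelled atoms, though C1-N2 and C4-C5, both drawn triple on the left, are ring bonds on the right. The two formal charges are gone too.

The one changed group sits directly on C1, an atom whose bonds change, on both sides. In the (methoxycarbonyl)methyl member it is a methylene carbon bearing the methyl ester, with that methylene bonded to C1. In the 4-chlorophenyl member it is a benzene ring, bonded to C1 through the ring carbon opposite the chlorine. On the right, C1 is the ring atom between N2 and C4, and the group stays attached there.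

The same structures, those optimised at B3LYP-D3(BJ)/def2-SVP, are used at both levels; the four reaction energies are electronic energies, computed for the gas phase; a difference of 1.0 kcal/mol or less is too close to call; above that, the lower reaction energy is the more negative or less positive one; both reaction energies are defined alike: the difference between the separate, relaxed molecules of the two sides, with the left-hand side subtracted.

The (methoxycarbonyl)methyl member has a reaction energy of -80.9 kcal/mol at B3LYP/def2-SVP, the 4-chlorophenyl member one of -77.3 kcal/mol: a difference of 3.6 kcal/mol, and the (methoxycarbonyl)methyl member lies lower.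

At B3LYP-D3(BJ)/def2-SVP the (methoxycarbonyl)methyl member shows a reaction energy of -88.2 kcal/mol, the 4-chlorophenyl member one of -85.0 kcal/mol; the two differ by 3.2 kcal/mol, with the (methoxycarbonyl)methyl member the lower.

Run the 4-chlorophenyl member's reaction forwards and the (methoxycarbonyl)methyl member's backwards, on paper: the energy of that exchange is the 4-chlorophenyl member's reaction energy less the (methoxycarbonyl)methyl member's.

The (methoxycarbonyl)methyl member's reaction energy shifts by -7.3 kcal/mol between B3LYP/def2-SVP and B3LYP-D3(BJ)/def2-SVP; the 4-chlorophenyl member's shifts by -7.7 kcal/mol; the difference between the two changes by 0.4 kcal/mol, from +3.6 kcal/mol to +3.2 kcal/mol.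

Within the class (434 counted pairs from 325 reactions), 0.3 kcal/mol is the median size of a difference's change, 8.4 kcal/mol that of a reaction energy's shift; in eight pairs out of ten the change is 0.9 kcal/mol or less; for the 262 pairs that can be ranked at B3LYP/def2-SVP, the ranking at B3LYP-D3(BJ)/def2-SVP is the same in 212, reversed in none and too close to call in 50; this pair is one of the pairs counted for the class.

If a pair is a new one of this class, the difference at B3LYP/def2-SVP is kept as the estimate at B3LYP-D3(BJ)/def2-SVP, with 0.9 kcal/mol either way covering eight cases out of ten; of the 262 ranked pairs the ranking survives in 212; a difference changes by 0.3 kcal/mol in the median, a reaction energy on its own shifts by 8.4 kcal/mol: at least twice as much; the 0.9 kcal/mol reflects how the differences scatter, not how accurate either level is.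

For this pair the rule is off by 0.4 kcal/mol, a miss within the 0.9 kcal/mol that covers eight pairs in ten; at B3LYP/def2-SVP as at B3LYP-D3(BJ)/def2-SVP, the lower reaction energy belongs to the (methoxycarbonyl)methyl member.

How often such an estimate holds was counted on some computed cases of the class; for further cases it may hold less often.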